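This case begins with what a forecaster had in hand: the structures, the bonds that change, the level of theory and the medium, and no number from the calculation. The step as drawn is `COC[C@@]1(C)C[C@@H:8]2[N:7]=[N:1][C@@:3]1(C)[N:9]=[N:2]2>>COC[C@@]1(C)C[CH:8]=[N:7][N:1]=[C:3]1C.[N:2]#[N:9]`. As drawn, from left to right, this step is a retro-Diels-Alder loss of dinitrogen from the bicyclic adduct of an azine and an alkene.

In the reactant, C3 and C8 are the two bridgehead carbons, and three bridges link them. N1 and N7 form one bridge, and N9 and N2 form another. The remaining bridge runs through the quaternary carbon that bears the methyl and methoxymethyl groups, and then through a methylene. C3 carries a methyl group, and C8 carries a hydrogen. Each pair of nitrogens is joined by a double bond. C3-N9 and N2-C8 break, so N9 and N2 leave as dinitrogen. C3-N1 rises to a double bond, C8-N7 rises to a double bond, N9-N2 rises to a triple bond, and N7-N1 drops to a single bond. The product ring as drawn is six-membered.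

The forecaster reasoned that a very stable small molecule would leave and a conjugated ring would form. The forecaster concluded that the step would be strongly exothermic. That drive should pull the transition state early. The barrier should be correspondingly low. Both breaking bonds should be stretched at that point. The forecaster judged that C3 would carry developing positive charge better as the fully substituted carbon. C3-N9 should therefore stretch further than N2-C8.

For the height of the climb, unless something else is named, an energy here is an electronic energy at ωB97M-V/def2-TZVP on geometries from B3LYP-D3(BJ)/def2-SVP in the gas phase, and a barrier is counted from the minimum at the reactant end of the path. Across the step the calculation gives a barrier of 12.8 kcal/mol in electronic energy above the minimum at the reactant end of the path at ωB97M-V/def2-TZVP//B3LYP-D3(BJ)/def2-SVP in the gas phase. The blind forecast of 18.0 kcal/mol for the barrier in electronic energy above the minimum at the reactant end of the path at ωB97M-V/def2-TZVP//B3LYP-D3(BJ)/def2-SVP in the gas phase came out 5.2 kcal/mol too high. Next comes a -37.5 kcal/mol reaction energy in electronic energy between the minima at the two ends of the path at ωB97M-V/def2-TZVP//B3LYP-D3(BJ)/def2-SVP in the gas phase.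

Now the two breaking bonds. The optimised structures show C3-N9 at 1.48 Å at the reactant end of the path and C3-N9 at 1.84 Å at the transition state. The forecast of 2.20 Å for C3-N9 came out 0.36 Å too long. The other breaking bond has N2-C8 at 1.47 Å at the reactant end of the path and N2-C8 at 1.80 Å at the transition state. The forecast of 2.08 Å for N2-C8 came out 0.28 Å too long. Compared directly, C3-N9 at the transition state, 1.84 Å, is longer than N2-C8, 1.80 Å.

For how far each bond has come, bond orders are Wiberg bond orders in the IAO basis and charges are IAO charges, at B3LYP-D3(BJ)/def2-SVP. The breaking bonds have a C3-N9 bond order of 0.54 at the transition state and an N2-C8 bond order of 0.58. Within the ring, the same structure has a C3-N1 bond order of 1.26, a C8-N7 bond order of 1.27 and an N7-N1 bond order of 1.54. The leaving pair has an N9-N2 bond order of 2.34. In terms of progress, C3-N9 has covered 44% of the way to its product bond order, and N2-C8 has covered 41% of the way to its product bond order. The two breaking bonds have made 43% of their change in bond order on average. Along the path the bonds change in one stage, and along the path C3-N9 and N2-C8 change together. The timing of the two bonds comes to a synchronicity of 0.97 at the transition state. C3-N9 and N2-C8 are about equally far along at the transition state. The blind forecast that the transition state would be early does not hold: the transition state is central.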